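`Clc1ccc([N:9]=[N+:8]=[N-:4])cc1.C[C:2]#[CH:7]>>C[c:2]1[n:4][n:8][n:9](-c2ccc(Cl)cc2)[cH:7]1`

`Clc1ccc([N:9]=[N+:8]=[N-:4])cc1.CS[C:2]#[CH:7]>>CS[c:2]1[n:4][n:8][n:9](-c2ccc(Cl)cc2)[cH:7]1`

The pair shown is made of two reactions of a single class: each time, from left to right as drawn, a 1,3-dipolar cycloaddition of an azide to an alkyne.

The methyl member and the methylthio member share one left-hand molecule, an aryl azide: a para-chlorophenyl ring carries the nitrogen chain N9, N8, N4, with N9 on the ring. The other left-hand molecule in each is a terminal alkyne, whose triple bond joins C7, which carries hydrogen, to C2, which carries the group. The right-hand side of each is a single molecule, built on a five-membered ring of three nitrogens and two carbons. Two new bonds appear in both reactions: N9-C7 forms and N4-C2 forms, and these close the ring. No bond is gone. C7-C2, a triple bond on the left, is a ring bond on the right, and N8-N4, drawn double on the left, is a ring bond on the right too. The one group that is changed is the substituent on C2: a methyl group in the methyl member, and a methylthio group, joined through its sulfur, in the methylthio member. On the left-hand side it sits on the alkyne carbon C2, on the right-hand side on the ring carbon C2. On each side it stands directly on an atom whose bonds change, and one bond from C7.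

One definition serves both members: right-hand side less left-hand side, taken between the separate, relaxed molecules of the two sides; the four numbers rest on the structures optimised at B3LYP-D3(BJ)/def2-SVP, on which the harmonic frequencies are computed at the same level; the four reaction energies are computed at B3LYP-D3(BJ)/def2-SVP for the gas phase; a difference of 1.0 kcal/mol or less is too close to call; above that, the lower reaction energy is the more negative or less positive one; a molecule's zero-point-corrected energy takes in, beside the electronic energy, the energy that its harmonic vibrations keep at absolute zero.

In electronic energy the methyl member shows a reaction energy of -70.1 kcal/mol, the methylthio member one of -70.9 kcal/mol, 0.8 kcal/mol from each other: no lower member is named.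

The methyl member's reaction energy in the zero-point-corrected energy amounts to -65.2 kcal/mol, the methylthio member's to -66.3 kcal/mol; the methylthio member's reaction energy is the lower of the two, by 1.1 kcal/mol.

The difference, the methylthio member's reaction energy less the methyl member's, is what a formal exchange would cost or give: the methylthio member's reaction forwards together with the methyl member's backwards.

The shifts from electronic energy to the zero-point-corrected energy are +4.9 kcal/mol (the methyl member) and +4.6 kcal/mol (the methylthio member); the difference between the two changes by 0.3 kcal/mol, from -0.8 kcal/mol to -1.1 kcal/mol.

Within the class (697 counted pairs from 504 reactions), the median shift of a reaction energy is 5.0 kcal/mol in size, the median change of a difference 0.1 kcal/mol; eight in ten differences change by 0.3 kcal/mol or less; a lower member is named in electronic energy in 438 pairs; in the zero-point-corrected energy that member stays lower in 424, gives way in none, and the call is too close in 14; this pair was itself counted for the class.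

If a further pair from the class is to be judged, take the difference as it stands in electronic energy and use that value in the zero-point-corrected energy: eight pairs out of ten stay within 0.3 kcal/mol; the ranking is kept in 424 of 438 ranked pairs; for a single reaction energy the median shift is 5.0 kcal/mol: at least twice a difference's 0.1 kcal/mol; the accuracy of the harmonic treatment is not what these counts test.

In this pair the difference changes by 0.3 kcal/mol, within the rule's 0.3 kcal/mol; no ranking can be given in electronic energy; in the zero-point-corrected energy the methylthio member is the lower.

How often such an estimate holds was counted on some computed cases of the class; for further cases it may hold less often.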